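The cyanomethyl member: `CO[C:2]1=[CH:5][C:9](=O)[C@H:6]1CC#N>>CO/[C:2]([CH:5]=[C:9]=O)=[CH:6]\CC#N`. The chloro member: `CO[C:2]1=[CH:5][C:9](=O)[C@H:6]1Cl>>CO/[C:2]([CH:5]=[C:9]=O)=[CH:6]\Cl`.

As drawn, from left to right, either reaction is an electrocyclic ring opening of a cyclobutenone to a vinylketene.

What stays the same in both reactions: the reactant skeleton and every bond change. Each reactant is a cyclobutenone, a four-membered carbon ring with a ketone in it. Going round the ring, C2 carries the methoxy group and is double-bonded to C5, C5 is bonded to the carbonyl carbon C9, C9 to C6, and C6 to C2. C6 is the ring carbon with a hydrogen and the varied group on it. One ring bond breaks: C9-C6. No bond forms between atoms that were apart. The other drawn changes: C9-C5 rises to a double bond, C2-C6 rises to a double bond, and C5-C2 drops to a single bond. The one difference between the reactions is the group on C6: a cyanomethyl group in the cyanomethyl member, a chlorine atom in the chloro member. It sits directly on C6, an end of the bond that breaks. Each product is an open chain: C9 is the ketene carbon, double-bonded to its oxygen and to C5, C5 is joined to C2, and C2, still with its methoxy group, is double-bonded to C6, which keeps the hydrogen and the varied group.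

Every barrier below is an electronic energy at B3LYP-D3(BJ)/def2-SVP; which barrier is the lower is said only for gaps over 1.0 kcal/mol; both media use one set of geometries, optimised in the gas phase; the zero of both barriers is the reactant at its lowest located minimum. In the gas phase the barrier is 23.3 kcal/mol for the cyanomethyl member and 22.1 kcal/mol for the chloro member; the gap is 1.2 kcal/mol, and the lower barrier is the chloro member's. In a conductor-like polarizable continuum model of toluene the calculation gives 24.1 kcal/mol for the cyanomethyl member and 23.2 kcal/mol for the chloro member, a gap of 0.9 kcal/mol: too close to call. Set against the gas phase, the conductor-like model of toluene moves the cyanomethyl member's barrier by +0.8 kcal/mol and the chloro member's by +1.1 kcal/mol; the chloro member's barrier less the cyanomethyl member's makes a gap of -1.2 kcal/mol before the change and of -0.9 kcal/mol after, a move of 0.3 kcal/mol. Over 350 counted pairs, made of 307 reactions of this class, the sizes of the moves have these medians: 0.8 kcal/mol for a barrier, 0.2 kcal/mol for a gap; for eight of ten gaps the move is 0.4 kcal/mol or less; where the gap is called in the gas phase, in 237 pairs, the order holds in the conductor-like model of toluene in 224, turns in none and is too close to call in 13; the count takes in this pair too. For a further pair of this class, the estimate of the gap in the conductor-like model of toluene is the gap in the gas phase, to within 0.4 kcal/mol in eight cases of ten; against a gap's 0.2 kcal/mol, a barrier's own median move is 0.8 kcal/mol: twice as much or more; the 0.4 kcal/mol comes from the spread of the gaps' moves and says nothing of the error of the continuum model. This pair's own move of the gap, 0.3 kcal/mol, lies within the 0.4 kcal/mol that covers eight cases of ten; the pair's order, called in the gas phase, comes too close to call in the conductor-like model of toluene.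

How often such an estimate holds was counted on some computed cases of the class; for further cases it may hold less often.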